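Start with the drawing, here for the dimethylcarbamoyl member: `C[C:7]([CH:1]=[CH2:5])=[CH2:2].CN(C)C(=O)C[CH:6]=[O:3]>>CN(C)C(=O)C[C@H:6]1[CH2:2][C:7](C)=[CH:1][CH2:5][O:3]1`. The diene is `[CH2:5]=[CH:1][C:7](=[CH2:2])C` in both reactions. Its methyl group stands on C7, an inner carbon of the diene, and its two ends are C2 and C5. The aldehyde carbon is C6 and the aldehyde oxygen is O3. Two bonds form, C2-C6 and C5-O3, and they close a six-membered ring holding one oxygen. C2-C7, C1-C5 and C6-O3 each drop to a single bond, and C7-C1 rises to a double bond.

What changes is the aldehyde. In the dimethylcarbamoyl member it is `CN(C)C(=O)C[CH:6]=[O:3]`, and in the 3-fluorophenyl member it is `[O:3]=[CH:6]Cc1cccc(F)c1`. Both aldehydes carry a methylene on C6, and the changed group stands on that methylene. The change therefore sits one carbon away from a reacting atom, and the fluorine sits meta on the ring.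

From these structures the forecaster reasoned that neither group would conjugate with the reacting carbonyl. Both would then act by induction through the methylene, and both effects would be weakened by it. The amide carbonyl should withdraw more strongly than a ring with a single meta fluorine. That should pull the accepting orbital of the aldehyde down a little further and make C6 a slightly better electrophile toward C2. The amide oxygen might also lend a small electrostatic assist at the diene end. The forecaster expected the dimethylcarbamoyl aldehyde to have the lower barrier. It reasoned that the insulating methylene would keep the gap between the two modest.

Unless something else is named, barriers are counted from the separated molecules and given in electronic energy, in the gas phase, at ωB97M-V/def2-TZVP//B3LYP-D3(BJ)/def2-SVP. Taking the direction of the effect, the blind forecast that the dimethylcarbamoyl member would have the lower barrier holds: the barrier in electronic energy above the separated molecules at ωB97M-V/def2-TZVP//B3LYP-D3(BJ)/def2-SVP in the gas phase for the dimethylcarbamoyl member, 22.8 kcal/mol, is lower than that for the 3-fluorophenyl member, 24.1 kcal/mol. The blind forecast of 1.2 kcal/mol for the gap by which the dimethylcarbamoyl member would lie below the other, both barriers taken in electronic energy above the separated molecules at ωB97M-V/def2-TZVP//B3LYP-D3(BJ)/def2-SVP in the gas phase, came out 0.1 kcal/mol too small, which counts as a hit.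

Now the transition states. In each member the reacting atoms form a ring of six atoms at the transition state, in the exo shape. The bond orders are of Wiberg's kind, in the IAO basis, at B3LYP-D3(BJ)/def2-SVP. The changed group hangs one carbon away from C6. The bond to ask about is then C2-C6, and beside it C5-O3. In the calculation, at the transition state of the dimethylcarbamoyl member, C2-C6 is further along than C5-O3, and at the transition state of the 3-fluorophenyl member, C2-C6 is further along than C5-O3. Set side by side, the two members are about the same in the mean share of their change in bond order that the two forming bonds have made, the share of its change in bond order that C2-C6 has made, the share of its change in bond order that C5-O3 has made and the synchronicity, all at the transition state. As for its place on the path, the transition state is central in both members.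

For the whole step, from the open molecules to the closed ring, the reaction energy in electronic energy between the separate, relaxed molecules of the two sides at ωB97M-V/def2-TZVP//B3LYP-D3(BJ)/def2-SVP in the gas phase for the dimethylcarbamoyl member, -29.0 kcal/mol, and that for the 3-fluorophenyl member, -29.2 kcal/mol, are about the same.

Back at the barriers, the barrier in electronic energy above the separated molecules at ωB97M-V/def2-TZVP//B3LYP-D3(BJ)/def2-SVP in the gas phase of the 3-fluorophenyl member lies 1.3 kcal/mol above that of the dimethylcarbamoyl member. Set beside that figure, the barrier in electronic energy above the separated molecules at B3LYP-D3(BJ)/def2-SVP in the gas phase for the dimethylcarbamoyl member, 16.4 kcal/mol, is lower than that for the 3-fluorophenyl member, 17.7 kcal/mol.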